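Notes to self. Start with the ring of six reacting atoms, drawn in `CC(=O)O[C:7]([CH:6]=[CH2:2])=[CH2:1].COC(=O)C[CH:5]=[O:3]>>COC(=O)C[C@@H:5]1[CH2:1][C:7](OC(C)=O)=[CH:6][CH2:2][O:3]1`. Going round it: C1, C7, C6 and C2 belong to `[CH2:2]=[CH:6][C:7](=[CH2:1])OC(C)=O`, and O3 and C5 belong to `COC(=O)C[CH:5]=[O:3]`. The ring closes through two new bonds: C1-C5 forms at one end and C2-O3 forms at the other. Inside the ring the drawn bonds shift as well. C1-C7 drops to a single bond, C6-C2 drops to a single bond and C5-O3 drops to a single bond, while C7-C6 rises to a double bond. The oxygen carrying the acetyl group stays on C7 and the side chain with the methyl ester stays on C5. The product is `COC(=O)C[C@@H:5]1[CH2:1][C:7](OC(C)=O)=[CH:6][CH2:2][O:3]1`, a six-membered ring with O3 in it.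

As drawn, from left to right, this step is a hetero-Diels-Alder reaction of a diene with a heterodienophile.

The transition state is endo. What stays open? How high is the saddle point above the two separated molecules? It is one structure, so how many numbers can "the barrier" be for it? How far do they spread when only the level of theory changes?

Before any number, fix the terms: energies are given in electronic energy at ωB97M-V/def2-TZVP//B3LYP-D3(BJ)/def2-SVP in the gas phase and a barrier is counted from the separated molecules, unless something else is named. For this saddle point the calculation finds a barrier of 18.3 kcal/mol at ωB97M-V/def2-TZVP//B3LYP-D3(BJ)/def2-SVP in the gas phase, in electronic energy, above the separated molecules.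

Now hold the geometries fixed and change only the level of theory: what does each one give? On the geometries optimised at B3LYP-D3(BJ)/def2-SVP, the saddle point's and those of the minima on both sides, the barrier in electronic energy above the separated molecules in the gas phase comes to 11.7 kcal/mol at B3LYP-D3(BJ)/def2-SVP, 11.0 kcal/mol at B3LYP-D3(BJ)/6-31G(d), 18.4 kcal/mol at ωB97X-D/6-311+G(d,p), 15.4 kcal/mol at ωB97X-D/def2-SVP and 18.3 kcal/mol at ωB97M-V/def2-TZVP.

Each of these values can be set against the level the geometries came from, and I want those differences written out one at a time. For the first comparison, from B3LYP-D3(BJ)/def2-SVP to B3LYP-D3(BJ)/6-31G(d)//B3LYP-D3(BJ)/def2-SVP the barrier, counted from the separated molecules, moves by 0.7 kcal/mol: the two values count as about the same; both barriers are in electronic energy in the gas phase. For the second, from B3LYP-D3(BJ)/def2-SVP to ωB97X-D/6-311+G(d,p)//B3LYP-D3(BJ)/def2-SVP the barrier, counted from the separated molecules, rises by 6.7 kcal/mol; both barriers are in electronic energy in the gas phase. For the third, from B3LYP-D3(BJ)/def2-SVP to ωB97X-D/def2-SVP//B3LYP-D3(BJ)/def2-SVP the barrier, counted from the separated molecules, rises by 3.7 kcal/mol; both barriers are in electronic energy in the gas phase.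

Last question: where does the step lead, from the minimum at one end of the path to the minimum at the other?

The step has a reaction energy of -15.6 kcal/mol at B3LYP-D3(BJ)/def2-SVP in the gas phase, in electronic energy, between the minima at the two ends of the path.

It also has a reaction energy of -19.1 kcal/mol at ωB97M-V/def2-TZVP//B3LYP-D3(BJ)/def2-SVP in the gas phase, in electronic energy, between the minima at the two ends of the path.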